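Start with the drawn structures. The diene `[CH2:5]=[C:1](C)/[CH:4]=[CH:8]/Cl` carries a methyl group on C1 and a chlorine on C8. The partner is either `[CH2:6]=[CH:7]C(N)=O`, the carbamoyl member, or `[CH2:6]=[CH:7]C=O`, the formyl member. Methyl and chlorine are the same in both members, and only the group on C7 differs. C5-C6 and C8-C7 are the two new bonds, so a ring of six atoms closes. C1-C4 rises to a double bond, while C5-C1, C4-C8 and C6-C7 each drop to a single bond. The varied group sits directly on an atom that gains a bond. Both transition states are exo, and in each the carbonyl group on C7 is s-cis to the C6-C7 double bond.

The forecaster reasoned that the formyl group would be the stronger acceptor. It thought that nothing would compete with the alkene for conjugation with the formyl carbonyl. The forecaster expected the nitrogen lone pair of the carbamoyl group to donate into its carbonyl. That donation should leave the alkene less polarized and its empty orbital higher. It thought the carbamoyl group would stabilize the negative charge developing at C7 less well. The forecaster concluded that the formyl member would have the lower barrier. It guessed a size for the gap as well.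

Barriers are counted from the separated molecules; unless something else is named they are given in electronic energy, in the gas phase, at ωB97M-V/def2-TZVP//B3LYP-D3(BJ)/def2-SVP. On the ranking of the pair: the blind forecast that the formyl member would have the lower barrier does not hold: the barrier in electronic energy above the separated molecules at ωB97M-V/def2-TZVP//B3LYP-D3(BJ)/def2-SVP in the gas phase for the carbamoyl member, 16.3 kcal/mol, is lower than that for the formyl member, 17.4 kcal/mol. The blind forecast of 3.0 kcal/mol for the gap by which the formyl member would lie below the other, both barriers taken in electronic energy above the separated molecules at ωB97M-V/def2-TZVP//B3LYP-D3(BJ)/def2-SVP in the gas phase, came out 4.1 kcal/mol too large. Going from the formyl group to the carbamoyl group on C7, the barrier in electronic energy above the separated molecules at ωB97M-V/def2-TZVP//B3LYP-D3(BJ)/def2-SVP in the gas phase of the carbamoyl member lies 1.1 kcal/mol below that of the formyl member.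

Next come the two transition states, one bond at a time. The bond orders are of Wiberg's kind, in the IAO basis and the charges are IAO charges, at B3LYP-D3(BJ)/def2-SVP. The varied group sits on C7. The bond to ask about now is C8-C7, with C5-C6 as the other new bond. Setting the two side by side, at the transition state of the formyl member, C5-C6 is further along than C8-C7. Across the pair, the two members are about the same in the mean share of their change in bond order that the two forming bonds have made, the charge on C5, the charge on C8, the charge on C6 and the charge on C7, all at the transition state. The transition state is early in both members. On how evenly the bonds change, the synchronicity at the transition state of the formyl member, 0.60, is smaller than that at the transition state of the carbamoyl member, 0.74. Now for where the step ends: the reaction energy in electronic energy between the separate, relaxed molecules of the two sides at ωB97M-V/def2-TZVP//B3LYP-D3(BJ)/def2-SVP in the gas phase for the formyl member, -46.9 kcal/mol, is higher than that for the carbamoyl member, -48.4 kcal/mol. The geometry's own method comes last: the barrier in electronic energy above the separated molecules at B3LYP-D3(BJ)/def2-SVP in the gas phase for the formyl member, 9.4 kcal/mol, and that for the carbamoyl member, 8.7 kcal/mol, are about the same.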